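As drawn, the reactant `C/C=[C:8](N)\[C:7](=[CH:6]\C)[NH2:2]` is a chain of two alkene units joined through their inner carbons. C8 bears an amino group and is doubly bonded to an outer carbon that carries a methyl group. Its neighbour C7 bears the amino nitrogen N2 and is doubly bonded to C6, which carries one hydrogen and a methyl group. In the product `C/C=[C:8](/N)[CH:6](C)[C-:7]=[NH2+:2]` the aminovinyl carbon C8 sits on C6. C7 keeps only C6 and N2 as neighbours and is written with a negative formal charge next to a positive one on N2. Two bonds of the skeleton are at issue. C8-C6 forms, and C8-C7 breaks. The drawing also shows that C7-C6 drops to a single bond and that C7-N2 rises to a double bond. The three carbons C6, C7 and C8 make up the three-membered ring of the transition state.

What would one expect from these structures alone? The forecaster reasoned that a conjugated diamino diene would be given up for a carbon with only two neighbours. It thought that donation from N2 would be the only support for that carbon. The forecaster judged that the amino group on C8 might help the migrating carbon slightly in the bridged arrangement. A high barrier was expected on these grounds, and the transition state was expected to lie close to the product. The forecaster pictured the group as crossing a bridge of three centres, so it expected the two bonds to change in concert with neither leading. It also expected a single bridged transition state on one continuous path.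

Two conventions are needed for the walk along the path. For the energies, barriers are counted from the minimum at the reactant end of the path; unless something else is named they are given in electronic energy, in the gas phase, at B3LYP-D3(BJ)/def2-SVP. For the bonds, by bond order is meant the Wiberg bond order in the IAO basis, by charge the IAO charge.

The place to look is the top of the profile, where C8 stands between its old and its new partner: at 49% of the stretch of the path in which the bonds change the electronic energy at B3LYP-D3(BJ)/def2-SVP in the gas phase is 66.0 kcal/mol above the minimum at the reactant end of the path, with C8-C6 at 1.75 Å (bond order 0.59), C8-C7 at 1.71 Å (0.62). Where does the saddle point lie? The calculation finds that the transition state lies at 48% of the stretch of the path in which the bonds change. On the position of that saddle point, the blind forecast that the transition state would be late does not hold: judged by how far the bond changes have come, the transition state is central.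

How high is the climb? The calculation gives a barrier of 66.0 kcal/mol in electronic energy above the minimum at the reactant end of the path at B3LYP-D3(BJ)/def2-SVP in the gas phase. A single-point treatment on the same geometry gives a barrier of 65.2 kcal/mol in electronic energy above the minimum at the reactant end of the path at ωB97M-V/def2-TZVP//B3LYP-D3(BJ)/def2-SVP in the gas phase. On the height, the blind forecast of 55.0 kcal/mol for the barrier in electronic energy above the minimum at the reactant end of the path at B3LYP-D3(BJ)/def2-SVP in the gas phase came out 11.0 kcal/mol too low.

The next matter is the sequence of the two bonds at C8. The calculation finds that C8-C6 reaches half of its change at 42% of the stretch of the path in which the bonds change, and that C8-C7 reaches half of its change at 56% of that stretch. At the saddle point itself, C8-C6 is further along than C8-C7 at the transition state. On the sequence, the blind forecast that the two bonds would change together along the path has the numbers leaning against it: they put C8-C6 ahead, though not by enough on every measure for a firm call.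

What remains is the product end of the stretch, where the question is how C8 stands toward C6 and toward C7: at 100% of the stretch of the path in which the bonds change the electronic energy at B3LYP-D3(BJ)/def2-SVP in the gas phase is 44.4 kcal/mol above the minimum at the reactant end of the path, with C8-C6 at 1.53 Å (bond order 0.94), C8-C7 at 2.24 Å (0.08). As for the form of the profile between the two ends, the blind forecast that the path would run in one stage holds: the path runs in one stage.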